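Two bonds have to form in `CC(C)/[CH:1]=[S+:7]/[O-:9].C[C:2]#[C:4]CC#N>>CC(C)[C@@H:1]1[S:7][O:9][C:2](C)=[C:4]1CC#N`: C1-C4 and O9-C2. The step drawn here, read from left to right, is a 1,3-dipolar cycloaddition of a sulfine (a thiocarbonyl oxide) to an alkyne. This sulfine has two forms, and this step starts from the one with the larger group on carbon across from the oxygen; its barrier and reaction energy count from that form alone. Partner A is `CC(C)/[CH:1]=[S+:7]/[O-:9]`, which bears C1, S7 and O9, and partner B is `C[C:2]#[C:4]CC#N`, which bears C2 and C4. On the way to the product, `C[C:2]1=[C:4](CC#N)[C@H:1](C(C)C)[S:7][O:9]1`, C1-S7 drops to a single bond and the triple bond C4-C2 drops to a double bond. C1 carries an isopropyl group and a hydrogen, C2 carries a methyl group, and C4 carries a cyanomethyl group. The product ring holds five atoms, with sulfur bonded to oxygen. Several questions stand open at this stage. How long are the new bonds at the saddle point, and how far has each come? Which partner gives electrons to the other? How high is the barrier, and where does the step end?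

The reacting atoms form a ring of five atoms at the transition state, which has a single imaginary frequency of 381i cm-1. The optimised structure shows lengths of 2.25 Å for C1-C4 and 2.19 Å for O9-C2 at the transition state. The path ends with a C1-C4 distance of 1.52 Å at the product end of the path and an O9-C2 distance of 1.36 Å. How far do these distances correspond to bonding? Bond orders are Wiberg bond orders in the IAO basis and charges are IAO charges, at B3LYP-D3(BJ)/def2-SVP. The calculation assigns a bond order of 0.33 for C1-C4 at the transition state and a bond order of 0.27 for O9-C2. The old multiple bonds stand at a bond order of 1.35 for C1-S7 and a bond order of 2.42 for C4-C2. How far has each new bond come? C1-C4 has covered 32% of the way to its product bond order, and O9-C2 has covered 25% of the way to its product bond order. The pair of new bonds has a synchronicity of 0.87 at the transition state. Where does this place the saddle point on the path? The saddle point is early, and the path has a single stage.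

The direction of electron flow comes next. Between the frontier orbitals, the gap from the HOMO of partner A to the LUMO of partner B at B3LYP-D3(BJ)/def2-SVP, 7.0 eV, is larger than the gap from the HOMO of partner B to the LUMO of partner A at B3LYP-D3(BJ)/def2-SVP, 5.6 eV. On the charges, partner A has taken up 0.03 e of charge at the transition state, and partner B has given up 0.03 e of charge at the transition state.

Only the energies remain. The level is ωB97M-V/def2-TZVP//B3LYP-D3(BJ)/def2-SVP in the gas phase, the energies are given in free energy (low modes after Grimme, 1 M) and a barrier is counted from the complex of the two partners, unless something else is named. The climb to the saddle point comes out as a 29.9 kcal/mol barrier at ωB97M-V/def2-TZVP//B3LYP-D3(BJ)/def2-SVP in the gas phase, in free energy (low modes after Grimme, 1 M), above the complex of the two partners. The step ends with a reaction energy of -41.7 kcal/mol at ωB97M-V/def2-TZVP//B3LYP-D3(BJ)/def2-SVP in the gas phase, in free energy (low modes after Grimme, 1 M), between the minima at the two ends of the path.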